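The ring of reacting atoms at the saddle point of `CO/[CH:5]=[CH:4]/[CH:9]=[CH2:7].O=C[C:2](F)=[CH2:3]>>CO[C@H:5]1[CH:4]=[CH:9][CH2:7][C@:2](F)(C=O)[CH2:3]1` has six atoms: C5, C4, C9 and C7 from the molecule that carries the methoxy group, C2 and C3 from the one that carries fluorine and the formyl group. As drawn, from left to right, this step is a Diels-Alder reaction.

Read from left to right, `[CH2:7]=[CH:9]/[CH:4]=[CH:5]/OC` is a chain of four carbons running from C7 through C9 and C4 to C5, with the methoxy group on C5 and a methylene end at C7. In `[CH2:3]=[C:2](F)C=O`, C2 bears fluorine and the formyl group, and C3 is a methylene end. C7-C2 and C5-C3 form, and these two new bonds close a ring. That ring stands in the product `CO[C@H:5]1[CH:4]=[CH:9][CH2:7][C@:2](F)(C=O)[CH2:3]1`: six carbons, with the methoxy group on C5 and with fluorine and the formyl group both on C2. C9-C4 rises to a double bond, while C7-C9, C4-C5 and C2-C3 each drop to a single bond. The saddle point is exo, with the formyl group as the reference group, and has the formyl carbonyl turned s-cis to the reacting C2-C3 double bond.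

The saddle point and the minima on both sides were optimised at B3LYP-D3(BJ)/def2-SVP; each other level named below is a single point on those geometries. What does a change of level do to the height of this barrier? Which way does the number move at each level, and how far? What height does each level give, and what reaction energy stands beside it? What follows is electronic energy at B3LYP-D3(BJ)/def2-SVP in the gas phase, with each barrier counted from the separated molecules, wherever nothing else is named.

The shifts come before the barriers, one level at a time. For the dispersion term on its own, at B3LYP-D3(BJ)/def2-SVP, in electronic energy, the D3(BJ) dispersion term lowers the barrier, counted from the separated molecules, by 9.2 kcal/mol. The next level has another functional and another basis set: going from B3LYP-D3(BJ)/def2-SVP to M06-2X/6-31G(d)//B3LYP-D3(BJ)/def2-SVP, in electronic energy in the gas phase, raises the barrier, counted from the separated molecules, by 1.8 kcal/mol. The last level also has its own functional and its own basis set, and going from B3LYP-D3(BJ)/def2-SVP to ωB97X-D/6-311+G(d,p)//B3LYP-D3(BJ)/def2-SVP, in electronic energy in the gas phase, raises the barrier, counted from the separated molecules, by 5.7 kcal/mol.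

These shifts apply to barriers whose heights come next. The geometry's own level has a barrier that comes to 12.8 kcal/mol in electronic energy above the separated molecules at B3LYP-D3(BJ)/def2-SVP in the gas phase. The level that leaves out the dispersion term has a barrier that comes to 22.0 kcal/mol in electronic energy above the separated molecules at B3LYP/def2-SVP//B3LYP-D3(BJ)/def2-SVP in the gas phase. The next single point yields a barrier that comes to 14.6 kcal/mol in electronic energy above the separated molecules at M06-2X/6-31G(d)//B3LYP-D3(BJ)/def2-SVP in the gas phase. The last single point returns a barrier that comes to 18.5 kcal/mol in electronic energy above the separated molecules at ωB97X-D/6-311+G(d,p)//B3LYP-D3(BJ)/def2-SVP in the gas phase.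

Now the other end of the path, the product set against the two starting molecules. The geometry's own level assigns the step a reaction energy that comes to -39.5 kcal/mol in electronic energy between the separate, relaxed molecules of the two sides at B3LYP-D3(BJ)/def2-SVP in the gas phase. The level that leaves out the dispersion term assigns it a reaction energy that comes to -31.5 kcal/mol in electronic energy between the separate, relaxed molecules of the two sides at B3LYP/def2-SVP//B3LYP-D3(BJ)/def2-SVP in the gas phase. The next single point yields a reaction energy that comes to -46.2 kcal/mol in electronic energy between the separate, relaxed molecules of the two sides at M06-2X/6-31G(d)//B3LYP-D3(BJ)/def2-SVP in the gas phase. The last single point returns a reaction energy that comes to -43.1 kcal/mol in electronic energy between the separate, relaxed molecules of the two sides at ωB97X-D/6-311+G(d,p)//B3LYP-D3(BJ)/def2-SVP in the gas phase.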